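The question is what happens, bond by bond, in the step `CC(C)[C:7]#[N+:9][O-:3].C[C:2](F)=[CH2:4]>>CC(C)[C:7]1=[N:9][O:3][C@@:2](C)(F)[CH2:4]1`, and how high its barrier stands.

The ring of atoms in which the bonds change has five atoms at the saddle point: C7, N9 and O3 from `CC(C)[C:7]#[N+:9][O-:3]`, and C2 and C4 from `[CH2:4]=[C:2](C)F`. In `CC(C)[C:7]#[N+:9][O-:3]` these three atoms form a chain. C7 carries the isopropyl group and is triple-bonded to N9, N9 bears the formal positive charge, and O3, at the other end, bears the formal negative charge. In `[CH2:4]=[C:2](C)F`, C2 carries a methyl group and a fluorine atom and is double-bonded to C4, a methylene end.

The product as drawn pairs the ends of the chain with the two alkene carbons: C7 with the methylene end C4, and O3 with C2, the carbon that bears the fluorine. So C7-C4 forms, and O3-C2 forms in the same step. C4-C2 drops to a single bond. Both ends of the chain are now joined to the other molecule, so a ring closes, and the product is a neutral five-membered ring as drawn. No atom is lost and no hydrogen moves: every atom of the two reactants stands in the product. C2 ends with four different substituents and is drawn as one stereocentre.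

No structure was relaxed in a solvent: each number there rests on single points at the gas-phase geometries and is set against the gas phase; energies are electronic, at B3LYP-D3(BJ)/def2-SVP, the barrier counted from the complex of the two partners; 0.5 kcal/mol or less counts as about the same. For this step the calculation gives a barrier of 17.3 kcal/mol in the gas phase. For acetonitrile, the conductor-like model lowers the barrier by 0.5 kcal/mol; SMD lowers it by 0.8 kcal/mol: the first counts as about the same as in the gas phase. In the product as drawn, O3 is bound to N9 and to C2. For toluene, the conductor-like model lowers the barrier by 0.2 kcal/mol; SMD lowers it by 0.2 kcal/mol: both count as about the same as in the gas phase. C4 stands in the drawn ring between C2 and C7. Between the two solvents in the conductor-like model the barrier differs by 0.3 kcal/mol, which counts as about the same. The isopropyl group stays on C7 in the drawn product. By charge is meant the IAO charge. The labelled atoms are C7, N9 and O3 of `CC(C)[C:7]#[N+:9][O-:3]` and C2 and C4 of `[CH2:4]=[C:2](C)F`; at them C7-C4 and O3-C2 form, C4-C2 drops to a single bond, and C7-N9 is drawn triple in the reactant and double in the product. The labelled atoms bear about as much charge, whatever its sign, at the transition state as at the reactant end of the path. In every 100 steps computed alike whose labelled atoms bear about as much charge, signs aside, at the transition state, acetonitrile in the conductor-like model lowers the barrier in 51, raises it in 16 and leaves it about the same in 33: this step belongs to the 33 with about the same barrier; in SMD acetonitrile lowers this step's barrier.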